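Which bonds does the step `CC(C)C[C-:9]([CH:1]=[CH2:6])[N+:2](C)=[CH2:5]>>CC(C)C[C:9]1=[CH:1][CH2:6][CH2:5][N:2]1C` make and change, atom by atom?

On the left, C9 bears the formal negative charge and carries three groups: an isobutyl group, a vinyl group made of C1 and C6, and N2. N2 bears the formal positive charge and carries a methyl group as well as a methylene group, C5, joined to it by a double bond. As drawn, from left to right, this step is a 1,5-electrocyclisation of a C-vinyl azomethine ylide.

The reactant is an open chain that runs C6, C1, C9, N2, C5, with a double bond at each of its two ends. C6 and C5 are terminal methylene carbons, each with two hydrogens and no other substituent. C5-C6 forms, and this new bond closes a five-membered ring of C9, C1, C6, C5 and N2. No pair of atoms loses its bond. C1-C6 drops to a single bond, N2-C5 drops to a single bond, and C9-C1 rises to a double bond. The product is a neutral ring in which both formal charges are gone. Its one double bond lies between C9 and C1, with C9 bonded directly to the ring nitrogen, and C6 and C5 form two adjacent methylene groups. N2 is now an amine nitrogen with three single bonds, to C9, C5 and the methyl group.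

Each reaction energy is taken between the reactant and the product, each at its lowest located minimum; electronic energies in the gas phase are used throughout; the geometries come from B3LYP-D3(BJ)/def2-SVP and stay the same at both levels. From B3LYP-D3(BJ)/def2-SVP to B3LYP-D3(BJ)/def2-TZVP this step's reaction energy goes from -39.2 kcal/mol to -36.5 kcal/mol; the shift is +2.7 kcal/mol. Among the 124 steps counted for this class, the median shift is +2.9 kcal/mol, with eight of ten between +2.3 kcal/mol and +3.9 kcal/mol; this step, one of those counted, lies inside that span. For a further step in this class, its reaction energy at B3LYP-D3(BJ)/def2-SVP plus 2.9 kcal/mol stands for the one at B3LYP-D3(BJ)/def2-TZVP, with a margin of 1.0 kcal/mol (how far that span reaches from its median); such a margin covers the move from one level to the other and says nothing of the error left at the second. On this step: -39.2 kcal/mol plus 2.9 kcal/mol gives -36.3 kcal/mol; at B3LYP-D3(BJ)/def2-TZVP the calculation gives -36.5 kcal/mol, 0.2 kcal/mol away, inside the margin. With the geometries unchanged, a better level, ωB97M-V/def2-TZVP, gives this step a reaction energy of -47.1 kcal/mol.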